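The first thought on seeing the structures is of the atoms that must change partners. The step is drawn as `CC(=O)N(C)[CH:7]=[CH2:1].FC(F)(F)[C:9](=[O:6])[O:4][OH:10]>>CC(=O)N(C)[C@@H:7]1[CH2:1][O:10]1.FC(F)(F)[C:9]([OH:6])=[O:4]`. The step drawn here, read from left to right, is an epoxidation of an alkene by a peracid (the Prilezhaev reaction). Partner A is `[CH2:1]=[CH:7]N(C)C(C)=O`, which bears C1 and C7, and partner B is `[O:6]=[C:9]([O:4][OH:10])C(F)(F)F`, which bears H10, O4, O6, C9 and O10. In partner A the double bond joins the terminal methylene carbon C1 to C7, and C7 carries a nitrogen that also bears a methyl group and an acetyl group. In partner B a trifluoromethyl group stands on the carbonyl carbon C9, which holds the carbonyl oxygen O6 and the peroxide chain of O4, O10 and H10. Neither reactant contains a ring. One product carries a three-membered ring of two carbons and one oxygen, and the other product is a carboxylic acid. Reading across the arrow, three bonds form, C1-O10, C7-O10 and H10-O6, and two break, O10-H10 and O10-O4. So O10 leaves the peroxide chain and ends up bonded to both alkene carbons, while H10 moves to O6. In the drawing, C1-C7 drops to a single bond, C9-O6 drops to a single bond and O4-C9 rises to a double bond. None of the bonds within the acetyl group, the methyl group on nitrogen or the trifluoromethyl group changes.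

The forecaster reasoned that the nitrogen lone pair was delocalized into the acetyl carbonyl. The forecaster judged that the double bond would stay more nucleophilic than that of a plain terminal alkene. The trifluoromethyl group should make partner B a strong electrophilic oxygen donor with a good leaving carboxylate. The forecaster expected these effects to push the barrier down, even with the entropy loss of the bimolecular encounter. The forecaster reasoned that C7 would carry the most positive character of the two alkene carbons. The bond to C7 should therefore form later and stay longer than the bond to C1. The forecaster expected O10-O4 to be moderately stretched at the transition state. The forecaster concluded that the transition state would lie early, with long forming bonds and a strongly exergonic reaction behind it.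

For the energies, the level is ωB97M-V/def2-TZVP//B3LYP-D3(BJ)/def2-SVP in the gas phase, the energies are given in free energy (harmonic, 1 M) and a barrier is counted from the separated molecules, unless something else is named. Across the whole step the calculation gives a reaction energy that comes to -48.4 kcal/mol between the separate, relaxed molecules of the two sides, in free energy (harmonic, 1 M) at ωB97M-V/def2-TZVP//B3LYP-D3(BJ)/def2-SVP in the gas phase. Between the two ends stands a saddle point with a single imaginary frequency of 389i cm-1. The path to this saddle point carries a barrier that comes to 22.1 kcal/mol above the separated molecules, in free energy (harmonic, 1 M) at ωB97M-V/def2-TZVP//B3LYP-D3(BJ)/def2-SVP in the gas phase. The blind forecast of 15.0 kcal/mol for the barrier in free energy (harmonic, 1 M) above the separated molecules at ωB97M-V/def2-TZVP//B3LYP-D3(BJ)/def2-SVP in the gas phase came out 7.1 kcal/mol too low.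

The geometry of the saddle point is the next question, beginning at the carbon that bears nitrogen. The optimised structure has C7-O10 measuring 2.42 Å at the transition state. The forecast of 2.25 Å for C7-O10 came out 0.17 Å too short. C1-O10 at the transition state, 2.14 Å, is shorter than C7-O10, 2.42 Å. The ring of the product has C1-O10 measuring 1.43 Å at the product end of the path and C7-O10 measuring 1.45 Å. Along the peroxide link the structures show O10-O4 measuring 1.43 Å at the reactant end of the path and O10-O4 measuring 1.76 Å at the transition state. The forecast of 1.85 Å for O10-O4 came out 0.09 Å too long, which counts as a hit. The hydrogen on O10 shows O10-H10 measuring 0.99 Å at the reactant end of the path and O10-H10 measuring 0.99 Å at the transition state. O10-H10 at the transition state, 0.99 Å, is shorter than H10-O6, 1.78 Å.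

Orbitals and charge are the next subject. By bond order is meant the Wiberg bond order in the IAO basis, by charge the IAO charge, at B3LYP-D3(BJ)/def2-SVP. The gap from the HOMO of partner A to the LUMO of partner B at B3LYP-D3(BJ)/def2-SVP, 4.6 eV, is smaller than the gap from the HOMO of partner B to the LUMO of partner A at B3LYP-D3(BJ)/def2-SVP, 8.3 eV. Partner A has given up 0.32 e of charge at the transition state, and partner B has taken up 0.32 e of charge at the transition state. On the peroxide oxygen bonded to C9 the calculation places O4 with a charge of -0.13 e at the reactant end of the path and O4 with a charge of -0.29 e at the transition state.

How far have the bonds come at the saddle point? The two contacts to carbon have a C1-O10 bond order of 0.28 and a C7-O10 bond order of 0.11. O10-O4 stands at 41% of its change in bond order, and C1-O10 stands at 30% of its change in bond order. C7-O10 stands at 13% of its change in bond order. For the hydrogen, along the path H10-O6 and O10-H10 change together. In the imaginary mode, C1-O10 makes up 47% of the stretching of the several forming and breaking bonds in the imaginary mode, and O10-O4 makes up 32% of the stretching of the several forming and breaking bonds in the imaginary mode. The path runs in two stages through a single transition state, with no minimum between them. On average the several forming and breaking bonds stand at 18% of their change in bond order at the transition state. The blind forecast that the transition state would be early holds: the transition state is early.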